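`C=[CH:7][O:1][CH:8](C)[O:9]C`

I start with the ring. At the saddle point the reacting atoms O1, C7, O9 and C8 form a ring of four atoms, and every bond that changes lies on it. Let me read the reactant, `C=[CH:7][O:1][CH:8](C)[O:9]C`. O1 links the vinyl carbon C7 to the acetal carbon C8. C8 also carries a methyl group and the methoxy oxygen O9. That settles the connectivity.

Now the products, `C[CH:8]=[O:1]` and `C=[CH:7][O:9]C`. C7 ends up on O9. C8 keeps O1 alone. I go through the bonds one at a time. C7-O9 forms. C7-O1 breaks. C8-O9 breaks. C8-O1 rises to a double bond, and that gives the carbonyl group of the aldehyde. The vinyl group has changed its oxygen partner, and the molecule has come apart into two. The whole step is `C=[CH:7][O:1][CH:8](C)[O:9]C>>C[CH:8]=[O:1].C=[CH:7][O:9]C`.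

The saddle point and the minima on both sides of it were optimised at B3LYP-D3(BJ)/def2-SVP. Every other level is a single point on those structures. I need a convention before any energy appears: energies are given in electronic energy at B3LYP-D3(BJ)/def2-SVP in the gas phase, unless something else is named, and a barrier is counted from the minimum at the reactant end of the path.

My questions are these. What does each change of level do to the barrier of this four-atom exchange? How high is the barrier at each level? And what does the reaction energy come to at each?

I take the shifts one level at a time. I begin with the same basis set: in electronic energy in the gas phase, the change from B3LYP-D3(BJ)/def2-SVP to B3LYP/def2-SVP//B3LYP-D3(BJ)/def2-SVP moves the barrier, counted from the minimum at the reactant end of the path, by 0.4 kcal/mol, which counts as about the same. Next level: in electronic energy in the gas phase, the change from B3LYP-D3(BJ)/def2-SVP to M06-2X/def2-TZVP//B3LYP-D3(BJ)/def2-SVP raises the barrier, counted from the minimum at the reactant end of the path, by 2.7 kcal/mol. Then the remaining one: in electronic energy in the gas phase, the change from B3LYP-D3(BJ)/def2-SVP to ωB97M-V/def2-TZVP//B3LYP-D3(BJ)/def2-SVP moves the barrier, counted from the minimum at the reactant end of the path, by 0.3 kcal/mol, which counts as about the same.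

Now the barriers themselves, in that same order of levels: keeping the structures of the saddle point and of the minima on both sides as B3LYP-D3(BJ)/def2-SVP gave them, the barrier in electronic energy above the minimum at the reactant end of the path in the gas phase is 68.7 kcal/mol at B3LYP-D3(BJ)/def2-SVP, 69.1 kcal/mol at B3LYP/def2-SVP, 71.4 kcal/mol at M06-2X/def2-TZVP and 68.4 kcal/mol at ωB97M-V/def2-TZVP.

The reaction energies get their own pass. For the geometry's own level the calculation yields a reaction energy in electronic energy between the minima at the two ends of the path at B3LYP-D3(BJ)/def2-SVP in the gas phase that comes to 5.5 kcal/mol. The single points then supply a reaction energy in electronic energy between the minima at the two ends of the path at B3LYP/def2-SVP//B3LYP-D3(BJ)/def2-SVP in the gas phase that comes to 4.2 kcal/mol. After that I note a reaction energy in electronic energy between the minima at the two ends of the path at M06-2X/def2-TZVP//B3LYP-D3(BJ)/def2-SVP in the gas phase that comes to 8.2 kcal/mol. The list closes with a reaction energy in electronic energy between the minima at the two ends of the path at ωB97M-V/def2-TZVP//B3LYP-D3(BJ)/def2-SVP in the gas phase that comes to 6.2 kcal/mol.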